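`COc1ccc([C:2]2=[CH:3][CH2:9]N(C)[CH2:1]2)cc1`

Student: what happens in this ring when it gives up dihydrogen, and which atoms take part?

Tutor: A methyl group on the ring nitrogen and a para-methoxyphenyl group on C2 are the groups that sit on or beside the reacting atoms in `COc1ccc([C:2]2=[CH:3][CH2:9]N(C)[CH2:1]2)cc1>>COc1ccc(-[c:2]2[cH:3][cH:9]n(C)[cH:1]2)cc1.[H][H]`.

The step drawn here, read from left to right, is a loss of dihydrogen from a five-membered ring (a 1,4-elimination across the ring).

Start with the reactant, `COc1ccc([C:2]2=[CH:3][CH2:9]N(C)[CH2:1]2)cc1`. It is a five-membered ring of four carbons and one nitrogen, with one carbon-carbon double bond, the one between C2 and C3. Walk around the ring from the nitrogen and you meet C1, C2, C3 and C9, and then the nitrogen again. C1 and C9 are therefore the two ring carbons bonded to nitrogen. Each of them is a methylene carbon with two hydrogens, and one hydrogen on each is named here after its carbon: H1 on C1, H9 on C9. C2 carries the aryl group and no hydrogen, and C3 carries one hydrogen. The methoxy group stands para to the bond that joins the aryl ring to C2, and none of the bonds in that group is among those that change.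

Now the bonds. At the hydrogens, C1-H1 breaks and C9-H9 breaks, and the new bond H9-H1 forms; this is the second product, `[H][H]`. In the ring, C9-C3 rises to a double bond, C2-C1 rises to a double bond, and C3-C2 drops to a single bond.

What is new in the other product, `COc1ccc(-[c:2]2[cH:3][cH:9]n(C)[cH:1]2)cc1`, is the pyrrole ring, in which C1 and C9 each bear one hydrogen.

B3LYP-D3(BJ)/def2-SVP for energies, geometries and harmonic frequencies alike, an ideal gas at 298.15 K and 1 atm; in this class one molecule passes through the saddle point, and barriers count from the reactant at its lowest located minimum.

Added here are the changes in zero-point energy and thermal enthalpy and the entropy term, which is minus the temperature times the change in entropy.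

This reaction's barrier: 46.1 kcal/mol in electronic energy, 42.1 kcal/mol in free energy; the correction is -4.0 kcal/mol.

Four in five of 159 counted reactions of the class show a correction from -4.8 kcal/mol to -3.7 kcal/mol, median -4.1 kcal/mol; here it lies inside that range.

For a further reaction of the class: its electronic barrier less 4.1 kcal/mol, margin 0.7 kcal/mol: enough in at least four of five counted reactions.

Here: 46.1 kcal/mol less 4.1 kcal/mol leaves 42.0 kcal/mol, against 42.1 kcal/mol computed: 0.1 kcal/mol apart, inside the margin.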